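Look at the drawn structures with me: `C1(C(OC)=O)CN(c2ncccc2)[CH2:2]N(c2ccccn2)C=1C(OC)=O.[O:4][N:7]1C(c2ccccc2C1=O)=O>>O=C(C1CN([CH:2]N(C=1C(=O)OC)c1ncccc1)c1ccccn1)OC.c12c(C(=O)[N:7]([OH:4])C2=O)cccc1`. What do you see on the left? The substrate is a six-membered ring with two nitrogens, and each nitrogen carries a pyridyl group. Opposite them the ring has a carbon-carbon double bond with two methyl ester groups. C2 is the methylene carbon bonded to both ring nitrogens. Its partner, the phthalimide oxyl, has a lone oxygen radical, O4, bonded to N7. What changes on the right? C2-H2 breaks and H2-O4 forms, so you find the former H2 on O4 and a radical at C2.

Read left to right, the step is a hydrogen atom transfer to the phthalimide N-oxyl radical.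

What would you predict with only the drawing in hand? The forecaster was given the structures, the bonds that change, the method and the questions, but no number. The forecaster reasoned that both nitrogens next to C2 would stabilise the new radical through lone-pair donation. It thought the pyridyl rings and the ester-bearing alkene would dilute that help. It judged the carbon-hydrogen bond weak but not exceptionally so, comparable to the new oxygen-hydrogen bond or slightly weaker. The forecaster argued that charge flowing from the nitrogen lone pairs to the oxyl oxygen should stabilise the transition state, and it thought the ester groups and pyridyl rings would temper that help. From these points the forecaster inferred a value for the barrier. The forecaster pictured the hydrogen close to the centre between C2 and O4. It expected C2-H2 and H2-O4 to be partial bonds of almost equal length.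

Now you can turn to the calculation. A neural network potential named OrbMol v2 produced both geometries and energies. The potential imitates ωB97M-V with def2-TZVPD. A small network taught on similar steps at the potential's target DFT level corrected the electronic energies. One convention applies throughout: energies are gas-phase electronic energy, counted from the two partners' complex.

How high is the climb? The step has a barrier of 16.2 kcal/mol. The blind guess of 11.0 kcal/mol for the barrier proved 5.2 kcal/mol too low. Beside that barrier stands an energy change of 4.0 kcal/mol between the path's two minima, the products staying together as one complex. At this level, and from complex to complex, the products lie higher than the guess of a comparable or slightly weaker carbon-hydrogen bond implied. One arrangement and conformer of the partners was followed, and a lower one is not ruled out.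

What happens on the oxyl side of the molecule pair? The calculation gives N7-O4 at 1.25 Å in the path's first minimum, N7-O4 at 1.32 Å in the transition state and N7-O4 at 1.37 Å at the path's end.

Now look at the hydrogen itself. What about the bond you are breaking? The optimised structures show a C2-H2 distance of 1.08 Å at the start of the path and C2-H2 at 1.24 Å at the saddle. The forecast of 1.26 Å for C2-H2 proved 0.02 Å too long.

And the bond you are making? In the computed structures you read H2-O4 at 0.98 Å at the path's product end and H2-O4 at 1.33 Å at the saddle. The guess of 1.27 Å for H2-O4 was 0.06 Å too short. Zero-point energy is left out of the electronic energies, and a hydrogen moves in this step.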